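The bonds to be made and broken carry their atom labels in this drawing: `C[C:4]1(C)[S:9][CH:8]=[CH:6][CH:5]=[C:7]1c1ccoc1>>C[C:4](C)=[C:7](c1ccoc1)/[CH:5]=[CH:6]\[CH:8]=[S:9]`. The step drawn here, read from left to right, is a six-electron ring opening of a 2H-thiopyran, in which the bond from sulfur to the saturated ring carbon breaks, to an open-chain thiocarbonyl compound with a cis middle double bond. On the left stands a six-membered ring of one sulfur and five carbons, running S9, C8, C6, C5, C7, C4 and back to S9. The ring has two double bonds, C6-C8 and C7-C5, with the single bond C5-C6 between them. C4 has four single bonds: to S9, to C7 and to two methyl groups. C7 carries a furan ring, attached through a carbon that is not next to the furan oxygen. C5, C6 and C8 each carry one hydrogen. S9-C4 breaks, and no bond forms between atoms that were apart on the left. C4-C7 rises to a double bond, C5-C6 rises to a double bond, and S9-C8 rises to a double bond. C7-C5 drops to a single bond, and C6-C8 drops to a single bond. The right side is an open chain of C4, C7, C5, C6, C8 and S9, in which three double bonds alternate with two single bonds. Sulfur stands at one end of that chain, and the carbon with the two methyl groups stands at the other.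

Each reaction energy is taken between the reactant and the product, each at its lowest located minimum; one set of geometries, optimised at B3LYP-D3(BJ)/def2-SVP, serves both levels; the comparison is of electronic energies in the gas phase. The reaction energy of this step is 18.1 kcal/mol at M06-2X/def2-TZVP, 19.7 kcal/mol at ωB97M-V/def2-TZVP: a shift of +1.6 kcal/mol. In this class, with 290 steps counted, the shift has its median at +1.4 kcal/mol; +0.8 kcal/mol to +1.7 kcal/mol holds eight of ten; this step, one of those counted, lies inside that span. Given a further step of the class, the estimate of the reaction energy at ωB97M-V/def2-TZVP is the value at M06-2X/def2-TZVP plus 1.4 kcal/mol; the margin is 0.6 kcal/mol, as far as that span reaches from the median; the margin tells how well the one level can stand in for the other in this class, not how accurate either is. This step by the rule: 18.1 kcal/mol plus 1.4 kcal/mol comes to 19.5 kcal/mol; at ωB97M-V/def2-TZVP the calculation gives 19.7 kcal/mol; 0.2 kcal/mol apart, inside the margin.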